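The bonds to make and break in `CC(C)c1ccc(/[C:9](=[N:7]\C)[N:5]=[N+:4]=[N-:2])cc1>>CC(C)c1ccc(-[c:9]2[n:7](C)[n:2][n:4][n:5]2)cc1` can be named at once: N7-N2 is the one bond made, no bond breaks outright, and C9-N5, N7-C9, N5-N4 and N4-N2 change in order. The step drawn here, read from left to right, is an azide-tetrazole ring closure.

What are you looking at on the left? Start at C9. It carries three things: a benzene ring whose para position bears an isopropyl group, a double bond to N7, and a single bond to N5. N7 bears a methyl group. N5 is the inner nitrogen of an azide chain. Follow that chain outward: N5 is double-bonded to N4, N4 carries the formal positive charge and is double-bonded to N2, and N2 is the end atom, with the formal negative charge. So you have an open chain of five atoms, N7, C9, N5, N4 and N2, and its two ends are N7 and N2.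

What does the closure ask of those ends? N7-N2 forms and joins them. N7-C9 and N5-N4 drop to single bonds, and C9-N5 rises to a double bond. N4-N2 belongs to the azide chain on the left and is a ring bond on the right.

And what do you get? The product is a tetrazole, with a new five-membered ring made of C9 and four nitrogens, and the formal charges of the azide are gone. N7 now bears its methyl group and bonds to both C9 and N2, while C9 keeps the benzene ring with its isopropyl group.

Gas phase, electronic energies, barriers from the reactant at its lowest located minimum; the geometries come from B3LYP-D3(BJ)/def2-SVP. This step's barrier reads 13.0 kcal/mol at B3LYP-D3(BJ)/def2-SVP and 13.8 kcal/mol at ωB97M-V/def2-TZVP, a move by +0.8 kcal/mol. The 355 steps of its class computed alike show -0.4 kcal/mol in the median for that change, eight of ten between -1.0 kcal/mol and +0.8 kcal/mol: this step lies at the upper edge of that span. A small median move, -0.4 kcal/mol: on a next step of this class computed alike allow for 1.2 kcal/mol around the barrier at B3LYP-D3(BJ)/def2-SVP with the median added: so near the sum came to the barrier at ωB97M-V/def2-TZVP in eight of ten or more of these steps. For this step too the sum came within the allowance: 12.6 kcal/mol, 1.2 kcal/mol from its barrier at ωB97M-V/def2-TZVP.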